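`C1=[N:9][C@H:5]2C[C@H:8]2O1`

The bonds to be made and broken among C5, C8, N9 and H5 are there for you to read in `C1=[N:9][C@H:5]2C[C@H:8]2O1>>C1=[N+:9]=[C-:5]C[CH2:8]O1`. A carbon-hydrogen bond forms, a carbon-carbon bond breaks, a carbon-hydrogen bond breaks and a carbon-nitrogen single bond becomes a double bond: this step and the other members of its class, steps that start from one molecule, taken from two public data sets and computed anew, share this pattern of bonds. The sorting looks at the changing bonds and at which of them share an atom, at nothing beyond in the molecule; the members hold up to 10 non-hydrogen atoms.

What do you have on the left? You have two rings. A five-membered ring runs through an unlabelled carbon, N9, C5, C8 and the ring oxygen, with a double bond between that unlabelled carbon and N9. A three-membered ring joins C5, C8 and a methylene carbon, and the two rings share the C5-C8 edge. C5 and C8 each carry one hydrogen, and H5 is the one on C5. Which bond of the skeleton breaks? C8-C5, the edge that both rings share, breaks. And H5? The C5-H5 bond breaks and the new bond C8-H5 forms, in the same step. N9-C5 rises to a double bond. What do you have on the right? You have one six-membered ring, in which the methylene carbon stands between C5 and C8. N9 bears a formal positive charge and has double bonds to both of its ring neighbours. C5, bonded to N9 and the methylene carbon alone, bears a formal negative charge. C8 carries two hydrogens, the former H5 among them.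

B3LYP-D3(BJ)/def2-SVP, gas phase, for energies, geometries and harmonic frequencies alike; in this class one molecule passes through the saddle point, and both barriers count from the minimum at the reactant end of the path. Zero-point energy is what a molecule's vibrations keep at absolute zero; a barrier takes in its change from starting point to saddle point. This step has an electronic barrier of 67.3 kcal/mol; with zero-point energy it stands at 63.8 kcal/mol: a correction of -3.5 kcal/mol. Four in five of 89 counted steps of the class show a correction from -5.6 kcal/mol to -4.2 kcal/mol, median -5.0 kcal/mol; this step's correction lies over that range. On a further step of the class take 5.0 kcal/mol off the electronic barrier and keep a margin of 0.8 kcal/mol: that held in at least four of five counted steps. On this step the rule predicts 62.3 kcal/mol, the calculation finds 63.8 kcal/mol, 1.5 kcal/mol away, outside the margin.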